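`C[c:9]1c(=O)o[cH:4][cH:6][cH:2]1.CO[C:1]#[CH:5]>>CO[C:1]1=[CH:5][C@H:4]2OC(=O)[C@:9]1(C)[CH:2]=[CH:6]2`

`C[c:9]1c(=O)o[cH:4][cH:6][cH:2]1.FC(F)(F)[C:1]#[CH:5]>>C[C@@:9]12C(=O)O[C@@H:4]([CH:6]=[CH:2]1)[CH:5]=[C:1]2C(F)(F)F`

The two reactions shown share their class: either one, taken from left to right as drawn, is a Diels-Alder reaction of a 2-pyrone with an alkyne.

The methoxy member and the trifluoromethyl member start from the same pyrone, which carries a methyl group on C9. Its partner on the left-hand side is a terminal alkyne, with a triple bond between C1 and C5 and a hydrogen on C5. The right-hand side of each reaction is a single bridged bicyclic molecule. Two bonds form: C9-C1 and C4-C5. No bond breaks outright. C1-C5 is a triple bond on the left and a double bond on the right. In the pyrone ring, C9-C2 and C6-C4 each drop to a single bond, and C2-C6 rises to a double bond. The ring oxygen and the carbonyl carbon of the pyrone now form a bridge between C4 and C9.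

The one group that changes is the substituent on C1: a methoxy group, joined through its oxygen, in the methoxy member, and a trifluoromethyl group, joined through its carbon, in the trifluoromethyl member. On the left-hand side it sits on the alkyne carbon C1, an atom whose bonds change. On the right-hand side it sits on the same atom, now bonded to C9 and double-bonded to C5. C5, the atom next to it, carries the other new bond, C4-C5.

Neither the kind of energy nor the medium changes: each number is an electronic reaction energy in the gas phase; reactants and products keep the structures optimised at B3LYP-D3(BJ)/def2-SVP, at whichever level their energy is computed; both reaction energies are defined alike: the difference between the separate, relaxed molecules of the two sides, with the left-hand side subtracted; lower means more negative or less positive, and a lower member is named only where the two differ by more than 1.0 kcal/mol.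

For the reaction energy at B3LYP-D3(BJ)/def2-SVP the calculation returns -46.0 kcal/mol for the methoxy member and -42.2 kcal/mol for the trifluoromethyl member; the methoxy member's reaction energy is the lower of the two, by 3.8 kcal/mol.

Taken at B3LYP-D3(BJ)/def2-TZVP, the reaction energy is -38.8 kcal/mol in the methoxy member's case and -33.9 kcal/mol in the trifluoromethyl member's: the methoxy member is lower in reaction energy by 4.9 kcal/mol.

Run the trifluoromethyl member's reaction forwards and the methoxy member's backwards, on paper: the energy of that exchange is the trifluoromethyl member's reaction energy less the methoxy member's.

From B3LYP-D3(BJ)/def2-SVP to B3LYP-D3(BJ)/def2-TZVP, +7.2 kcal/mol is the shift of the methoxy member's reaction energy and +8.3 kcal/mol that of the trifluoromethyl member's; with its sign, the difference is +3.8 kcal/mol before and +4.9 kcal/mol after the change, 1.1 kcal/mol apart.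

For this class the count runs over 550 pairs, which draw on 320 reactions: this change of level shifts a reaction energy by 7.0 kcal/mol and the difference within a pair by 0.6 kcal/mol, median sizes; in eight pairs out of ten the difference changes by at most 1.0 kcal/mol; ranking is possible at B3LYP-D3(BJ)/def2-SVP for 430 pairs: at B3LYP-D3(BJ)/def2-TZVP the ranking comes out the same in 391, opposite in none, too close to call in 39; this pair is one of the pairs counted for the class.

Looking ahead to the next pair of this class, take the difference as it stands at B3LYP-D3(BJ)/def2-SVP and use that value at B3LYP-D3(BJ)/def2-TZVP: eight pairs out of ten stay within 1.0 kcal/mol; the lower member stays the lower in 391 of 430 pairs that can be ranked; for a single reaction energy the median shift is 7.0 kcal/mol: at least twice a difference's 0.6 kcal/mol; agreement between the two settings is counted; the accuracy of either level is a separate matter.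

In this pair the difference changes by 1.1 kcal/mol, outside the rule's 1.0 kcal/mol; the methoxy member stays the lower member, at B3LYP-D3(BJ)/def2-SVP and at B3LYP-D3(BJ)/def2-TZVP.

How often such an estimate holds was counted on some computed cases of the class; for further cases it may hold less often.

With the geometries unchanged, a better level, ωB97M-V/def2-TZVP, gives reaction energies of -48.9 kcal/mol for the methoxy member and -43.9 kcal/mol for the trifluoromethyl member.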